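`COC(=O)[CH:5]=[N+:1]=[N-:6].CC(=O)OCC[C:4]#[CH:8]`

How do this diazo compound and this alkyne end up in one ring, and how high is the climb on the way?

Good question, and the place to begin is the ring of five atoms in which the bonds change: C5, N1 and N6 from one molecule, C4 and C8 from the other. Here is the reaction as drawn, with those atoms labelled: `COC(=O)[CH:5]=[N+:1]=[N-:6].CC(=O)OCC[C:4]#[CH:8]>>COC(=O)[C@@H:5]1[N:1]=[N:6][C:4](CCOC(C)=O)=[CH:8]1`. The step drawn here, read from left to right, is a 1,3-dipolar cycloaddition of a diazo compound to an alkyne.

Take the left-hand molecule atom by atom. C5 carries a hydrogen and the methyl ester group, and it is doubly bonded to N1. N1 holds the formal positive charge and is doubly bonded in turn to N6, the end atom, which holds the formal negative charge. In the right-hand molecule, C8 is the end carbon of the triple bond and carries its hydrogen, while C4 carries a two-carbon chain that ends in an acetate group.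

Now read across the arrow. Two bonds form: C5-C8 joins one end of the three-atom chain to the hydrogen-bearing carbon of the alkyne, and N6-C4 joins the other end to the carbon with the chain. That closes the ring. In the drawing, C5-N1 drops to a single bond and C8-C4 drops to a double bond, so C5 ends up with four single bonds, to N1, C8, its hydrogen and the ester carbon. The drawn ring holds two double bonds, one between N1 and N6, one between C4 and C8.

Two conventions come in here. On the energies, unless something else is named, barriers are counted from the complex of the two partners and given in electronic energy, in the gas phase, at B3LYP-D3(BJ)/def2-SVP. On the bonds, by bond order is meant the Wiberg bond order in the IAO basis, by charge the IAO charge.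

The path has a single stage. Where does the transition state lie? The transition state comes at 32% of the stretch of the path in which the bonds change. How far have the forming bonds come by then? The two forming bonds have made 28% of their change in bond order at the transition state, on average: by that measure (under 40% early, over 60% late) it is early; where it lies on the way, in per cent of the stretch, is another measure.

The atoms to watch at that saddle point are the pairs C5 with C8 and N6 with C4. The point at 32% of the stretch of the path in which the bonds change has an electronic energy at B3LYP-D3(BJ)/def2-SVP in the gas phase of 21.5 kcal/mol above the complex of the two partners, with 2.20 Å for C5-C8 (bond order 0.32), 2.29 Å for N6-C4 (0.27). How high is the barrier that this point stands for? The calculation gives a barrier of 21.5 kcal/mol at B3LYP-D3(BJ)/def2-SVP in the gas phase, in electronic energy, above the complex of the two partners. Beside it stands a barrier of 24.2 kcal/mol at ωB97M-V/def2-TZVP//B3LYP-D3(BJ)/def2-SVP in the gas phase, in electronic energy, above the complex of the two partners.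

Now turn again to C5-C8 and N6-C4, this time towards the close of the stretch. The point at 98% of the stretch of the path in which the bonds change has an electronic energy at B3LYP-D3(BJ)/def2-SVP in the gas phase of 32.6 kcal/mol below the complex of the two partners, with 1.54 Å for C5-C8 (bond order 0.98), 1.57 Å for N6-C4 (0.97). The path goes on beyond the point at 98% of that stretch: the energy there is still 6.8 kcal/mol above the minimum at the product end of the path. For the whole step, the calculation finds a reaction energy of -39.4 kcal/mol at B3LYP-D3(BJ)/def2-SVP in the gas phase, in electronic energy, between the minima at the two ends of the path.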